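What exactly changes in this step, bond by bond, between the open chain and the rings?

Start with the groups on the reacting atoms in the labelled reaction: `CC(=O)N[C:1](CCC/[CH:3]=[CH:7]/[CH:2]=[CH2:9])=[CH2:6]>>CC(=O)N[C@@:1]12CCC[C@H:3]1[CH:7]=[CH:2][CH2:9][CH2:6]2`.

The step drawn here, read from left to right, is an intramolecular Diels-Alder reaction.

On the left stands a single open chain. C1 carries the nitrogen of an acetylamino group, is double-bonded to the methylene end C6, and holds a tether of three methylene groups that runs to C3. C3 bears one hydrogen and is double-bonded to C7. C7 is joined by a single bond to C2, and C2 is double-bonded to the methylene end C9. The diene runs from C3 to C9, and C1 and C6 are the dienophile.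

On the right, C9-C6 forms and C3-C1 forms. C9-C2, C7-C3 and C6-C1 each drop to a single bond, and C2-C7 rises to a double bond. No pair of atoms loses its connection. The product is one bicyclic molecule: a six-membered ring of C1, C3, C7, C2, C9 and C6, fused along C3-C1 to a five-membered ring that the tether completes. C1 now bears the nitrogen, C3, C6 and the tether, with no hydrogen. C3 bears C1, C7, the tether and its hydrogen.

The energies are electronic, in the gas phase; one set of geometries, optimised at B3LYP-D3(BJ)/def2-SVP, serves both levels; reaction energies are differences between the reactant and the product, each at its lowest located minimum. The reaction energy of this step is -24.1 kcal/mol at B3LYP/def2-SVP, -29.9 kcal/mol at B3LYP-D3(BJ)/def2-SVP; that is a shift of -5.8 kcal/mol. Within the class, over 360 counted steps, the same change of level shifts the reaction energy by -5.7 kcal/mol in the median, by -7.7 kcal/mol to -2.5 kcal/mol in eight of ten; this step, one of those counted, lies inside that span. With a further step of this class in hand, the class's rule gives that step's reaction energy at B3LYP-D3(BJ)/def2-SVP as the one at B3LYP/def2-SVP less 5.7 kcal/mol, usually to within 3.2 kcal/mol, that span's farthest reach from its median; such a margin covers the move from one level to the other and says nothing of the error left at the second. For this step the rule yields -24.1 kcal/mol less 5.7 kcal/mol, that is -29.8 kcal/mol; the calculation at B3LYP-D3(BJ)/def2-SVP has -29.9 kcal/mol; the two values lie 0.1 kcal/mol apart, inside the margin.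

How often such an estimate holds was counted on some computed cases of the class; for further cases it may hold less often.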